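Bonds to account for in `c1ccc(-[c:8]2[n:9][n:3][n:1](-c3ccoc3)[n:6]2)cc1>>c1ccc([C:8]#[N+:6][N-:1]c2ccoc2)cc1.[N:9]#[N:3]`: C8-N9 and N1-N3 break, C8-N6 ends as a triple bond, N3-N9 ends as a triple bond, and nothing new forms between atoms that start out apart. All of this happens in one ring, so trace the labels slowly.

The reactant `c1ccc(-[c:8]2[n:9][n:3][n:1](-c3ccoc3)[n:6]2)cc1` is a tetrazole, a five-membered ring of four nitrogens and one carbon. Going round it: C8, N9, N3, N1, N6, and back to C8. C8 carries the phenyl group. N1 carries the furan ring, attached through a furan carbon that has no bond to the furan oxygen. N9 and N3 are neighbours, with N9 bonded to C8 and N3 bonded to N1. C8-N9 and N1-N3 are the two ring bonds that tie this pair to the rest, so when both break the pair departs as dinitrogen, `[N:9]#[N:3]`, and N3-N9 is its triple bond.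

What remains is an open chain of C8, N6 and N1, with the phenyl group still on C8 and the furan ring still on N1. That is `[C:8](#[N+:6][N-:1]c1ccoc1)c1ccccc1`, a nitrile imine. As drawn it has a formal plus charge on N6 and a formal minus charge on N1, whereas the tetrazole as drawn has no formal charges at all. The five ring atoms split into a set of three and a set of two, and both substituents stay with the set of three. One molecule goes in, two come out. Now, how high is the saddle point between these two ends?

Each number in a solvent rests on single points at the gas-phase geometries, in electronic energy at B3LYP-D3(BJ)/def2-SVP, and is set against the gas phase; the barrier is counted from the minimum at the reactant end of the path; up to 0.5 kcal/mol counts as about the same. The calculation gives this step a barrier of 39.1 kcal/mol in the gas phase. The conductor-like model raises the barrier by 1.5 kcal/mol in acetonitrile and raises it by 0.9 kcal/mol in toluene. SMD raises the barrier by 2.6 kcal/mol in acetonitrile and raises it by 1.8 kcal/mol in toluene. For acetonitrile SMD leaves the barrier 1.1 kcal/mol above the conductor-like model's, the larger of the two gaps between the models. By charge is meant the IAO charge. The labelled atoms are the ring atoms of the tetrazole as drawn, C8, N9, N3, N1 and N6: C8-N9 and N1-N3 break, and C8-N6 and N3-N9 end as the triple bonds of the drawn products. The labelled atoms bear 0.53 e less charge, whatever its sign, at the transition state than at the reactant end of the path. Take 100 steps computed alike whose labelled atoms bear over 0.10 e less charge, signs aside, at the transition state: acetonitrile in the conductor-like model lowers the barrier in 31 of them, leaves it about the same in 35 and raises it in 34; this step is among the 34 with the higher barrier; in SMD acetonitrile raises this step's barrier.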